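`[H]/N=[C:7](/C)[N:3](C)C/[CH:6]=[CH:4]\O`

A: The bonds change within a ring of four reacting atoms at the saddle point: N3, C7, C4 and C6. The reactant is `[H]/N=[C:7](/C)[N:3](C)C/[CH:6]=[CH:4]\O`. There N3 carries the imine carbon C7, and a methylene group joins N3 to C6, one end of the enol double bond.

B: And the product?

A: `[H]/N=[C:7](/C)[C@H:4](O)[C@@H:6]1C[N:3]1C`. N3-C7 breaks. C7-C4 forms, so the imine carbon moves from nitrogen to the carbon that bears the hydroxyl group. N3-C6 forms, and that closes a small ring.

B: Count that ring for me.

A: Nitrogen, the methylene carbon and the former alkene carbon: three atoms as drawn, with the methyl group still on nitrogen. C4-C6 drops to a single bond.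

B: Two bonds made and one lost in the same step. Where were the structures optimised?

A: The saddle point and the minima on both sides were found at B3LYP-D3(BJ)/def2-SVP. The two further levels are single points on those structures.

B: Then my questions. How high is the barrier? How does the number differ when the level is changed? State the convention before any energy.

A: Gladly: unless something else is named, an energy here is an electronic energy at B3LYP-D3(BJ)/def2-SVP in the gas phase, and a barrier is counted from the minimum at the reactant end of the path.

B: Shifts ahead of totals, please. Start with the level that keeps the basis set.

A: For that change, going from B3LYP-D3(BJ)/def2-SVP to B3LYP/def2-SVP//B3LYP-D3(BJ)/def2-SVP, in electronic energy in the gas phase, moves the barrier, counted from the minimum at the reactant end of the path, by 0.4 kcal/mol, which counts as about the same.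

B: And with the other functional and the other basis set?

A: Here going from B3LYP-D3(BJ)/def2-SVP to ωB97M-V/def2-TZVP//B3LYP-D3(BJ)/def2-SVP, in electronic energy in the gas phase, lowers the barrier, counted from the minimum at the reactant end of the path, by 3.3 kcal/mol.

B: Now the barriers themselves, in the same order of levels.

A: For this one saddle point, the barrier in electronic energy above the minimum at the reactant end of the path in the gas phase, always with the saddle point and the minima on both sides as optimised at B3LYP-D3(BJ)/def2-SVP, comes to 78.9 kcal/mol at B3LYP-D3(BJ)/def2-SVP, 79.3 kcal/mol at B3LYP/def2-SVP and 75.6 kcal/mol at ωB97M-V/def2-TZVP.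

B: What about the two ends of the path? Begin with the level of the geometries.

A: The calculation finds a 21.7 kcal/mol reaction energy in electronic energy between the minima at the two ends of the path at B3LYP-D3(BJ)/def2-SVP in the gas phase.

B: And the single points?

A: Next comes a 20.0 kcal/mol reaction energy in electronic energy between the minima at the two ends of the path at B3LYP/def2-SVP//B3LYP-D3(BJ)/def2-SVP in the gas phase.

B: The last level?

A: It yields a 15.8 kcal/mol reaction energy in electronic energy between the minima at the two ends of the path at ωB97M-V/def2-TZVP//B3LYP-D3(BJ)/def2-SVP in the gas phase.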